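Start with what is drawn. The reactant `CO[C:8](=O)/[N:9]=[N:4]\C(C)[CH3:5]` is an azo compound: N9 and N4 share a double bond, N9 carries the carbonyl carbon C8 of a methyl ester group, and N4 carries an isopropyl group. C5 is one of the two methyl carbons of that isopropyl group, and H5 is one of its hydrogens. C5 is therefore two bonds away from N4, with the isopropyl methine carbon in between.

The product `CO/[C:8]([O-])=[N:9]/[N@H+:4]1[C@H](C)[CH2:5]1` is drawn with charges. N4 is now a positively charged ring nitrogen that bears the former H5, and the former carbonyl oxygen on C8 is drawn with the negative charge. The ring is made of N4, C5 and the old methine carbon, which keeps its other methyl group. Three changes can be read straight off the drawings. C5-H5 breaks. N4-H5 forms. C5-N4 forms and closes the ring. Outside the ring, N9-N4 drops to a single bond, C8-N9 rises to a double bond and the bond from C8 to the carbonyl oxygen drops to a single bond.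

That leaves the questions a drawing cannot settle. Does the hydrogen move while the ring closes, or is one event done when the other is still going on? Where on the path does the top of the climb lie? And how high is it?

Two conventions are needed for what comes next. For the energies, what follows is electronic energy at B3LYP-D3(BJ)/def2-SVP in the gas phase wherever nothing else is named, with each barrier counted from the minimum at the reactant end of the path. For the bonds, by bond order is meant the Wiberg bond order in the IAO basis.

Now walk along the path from the reactant end, watching H5 and its two possible partners, and the gap between C5 and N4. In the calculation, at 3% of the stretch of the path in which the bonds change the electronic energy at B3LYP-D3(BJ)/def2-SVP in the gas phase is 17.3 kcal/mol above the minimum at the reactant end of the path, with N4-H5 at 1.82 Å (bond order 0.05), C5-N4 at 2.14 Å (0.07), C5-H5 at 1.11 Å (0.89).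

The next thing to ask is where the saddle point sits along this stretch. The computed path says that the transition state lies at 30% of the stretch of the path in which the bonds change. How do the three bonds stand there? At that place, C5-H5 and N4-H5 are about equally far along at the transition state, and at the transition state, C5-H5 is further along than C5-N4.

Past the top, look again at the same three distances, and in particular at what is left between C5 and H5 and at how close C5 has come to N4. On the product side, at 76% of the stretch of the path in which the bonds change the electronic energy at B3LYP-D3(BJ)/def2-SVP in the gas phase is 37.0 kcal/mol above the minimum at the reactant end of the path, with N4-H5 at 1.02 Å (bond order 0.88), C5-N4 at 1.96 Å (0.58), C5-H5 at 2.36 Å (0.00).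

So do the bonds change as one event or in sequence? For the hydrogen, along the path C5-H5 and N4-H5 change together. For the ring closure, along the path C5-N4 lags behind N4-H5. As for the overall form of the route, the path runs in two stages through a single transition state, with no minimum between them.

What remains is the height of the climb. The path's own level gives a barrier of 50.8 kcal/mol in electronic energy above the minimum at the reactant end of the path at B3LYP-D3(BJ)/def2-SVP in the gas phase. A single-point energy on the same geometries yields a barrier of 58.6 kcal/mol in electronic energy above the minimum at the reactant end of the path at ωB97M-V/def2-TZVP//B3LYP-D3(BJ)/def2-SVP in the gas phase.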